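`[Pd+:2]<-1([C@H:6]([CH2:3]c2c(-c3onc(n3)-c3ccc4nc[nH]c4c3)ccc(F)c2)C(OC)=O)<-[P:1](c2ccccc2)(c2ccccc2)CC[P:5]1(c1ccccc1)c1ccccc1`

Start at Pd2. Beside it sit P1 and P5, each bearing a pair of phenyl rings, and C6, which carries a methyl ester and is bonded to C3. Walk on from C3 and you reach a benzene ring with a fluorine on it and, on the ring carbon neighbouring the one that bears C3, a five-membered oxadiazole ring that leads out to a benzimidazole. Here is the step, from start to end: `[Pd+:2]<-1([C@H:6]([CH2:3]c2c(-c3onc(n3)-c3ccc4nc[nH]c4c3)ccc(F)c2)C(OC)=O)<-[P:1](c2ccccc2)(c2ccccc2)CC[P:5]1(c1ccccc1)c1ccccc1>>[PdH+:2]<-1<-2(<-[CH:6](=[CH:3]1c1c(ccc(c1)F)-c1nc(-c3ccc4nc[nH]c4c3)no1)C(=O)OC)<-[P:5](c1ccccc1)(c1ccccc1)CC[P:1]2(c1ccccc1)c1ccccc1`. The step is the loss of a beta hydrogen from a cationic palladium alkyl to the metal. What holds the metal on the phosphorus side? The ligands of Pd2 at the start include bis(diphenylphosphino)ethane. Energies and geometries rest on a neural network potential named OrbMol v2. The whole is a cation with one charge, treated without a counterion. What does the picture of the start conceal? The drawing leaves it out, but at the start H3 and C3 are already held by Pd2, an agostic contact. And what changes? As drawn, Pd2-H3 forms, and C3-H3 breaks; C3 joins Pd2 as part of the bound alkene. The bound alkene ends with its two groups on opposite sides of the double bond. At the start C6 stands across Pd2 from P5, at the end the former H3 from P1, and no rearranged form was calculated.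

The forecaster, who had the drawing, the kind of step and a note on the starting form and no number, reasoned that H3 already leaned into the open site on Pd2 with C3-H3 stretched and weakened, that no ligand had to leave and nothing had to rotate, and it therefore expected a small barrier. It judged that the electron-poor cationic centre helped the transfer and that the rigid chelate kept the square plane intact. It saw the main cost in the end form, where H3 had to sit opposite P1, a strong donor facing a strong donor, which left that form less stable than the start. It reckoned that the ester on C6 strengthened Pd2-C6 and made the new alkene a poorer donor to the cation, with back-donation from the hydride-bearing metal helping only slightly. It gave the aryl ring on C3 little credit for conjugation, as the ortho oxadiazole twisted it, and it supposed that any weak contact between that heterocycle and the cation stabilised both ends alike. It therefore foresaw a modestly uphill step with a late saddle point just above the end form, Pd2-H3 almost a full hydride bond and C3-H3 largely broken but still in contact.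

Now open the calculation and follow the hydrogen. C3-H3 passes from 1.16 Å before the step to 1.72 Å in the transition state. The guess of 1.48 Å for C3-H3 in the transition structure turned out 0.24 Å too short. Pd2-H3 goes from 1.58 Å at the transition state to 1.56 Å after the step. The guess for Pd2-H3 at the saddle point, 1.62 Å, came out 0.04 Å too long. What do the carbons of the future alkene do? Pd2-C3 is 2.33 Å before the step and 2.25 Å in the transition state. Pd2-C6 goes from 2.05 Å before the step to 2.16 Å at the saddle and to 2.26 Å after the step. C6-C3 is 1.50 Å before the step, 1.41 Å at the transition state and 1.37 Å after the step. And the phosphorus atoms? Pd2-P1 moves from 2.24 Å through 2.33 Å at the saddle to 2.36 Å. Pd2-P5 is 2.34 Å before the step, 2.28 Å at the transition state and 2.24 Å after the step. OrbMol v2 was fitted to ωB97M-V/def2-TZVPD; a small network trained at this level on like steps corrected the electronic energies. Now turn to the energies. The zero is the starting form, in gas-phase electronic energy. The step has to climb a barrier that comes to 5.6 kcal/mol. The path was followed from a single initial conformer. The forecast of 7.5 kcal/mol for the barrier lay 1.9 kcal/mol too high. Where does the end stand against the start? The second minimum sits 4.3 kcal/mol above the first. For end minus start the forecast stood at 5.0 kcal/mol, 0.7 kcal/mol too high. How far can you lean on these energies? In one direction, forward or back, the barrier lies near the method's error. Zero-point energy is not part of the electronic energies, and a hydrogen moves in this step.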